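In `COC(OC)[C:1]#[N+:2][CH-:3]/[C:8](C)=[N:9]/C>>COC(OC)[c:1]1[n:9](C)[c:8](C)[cH:3][n:2]1`, a dimethoxymethyl group sits on C1, a carbon joined to N2 by a triple bond, and a methyl group sits on each of C8 and N9. As drawn, from left to right, this step is a ring closure of a C-imidoyl nitrile ylide to an imidazole. The reactant is one open-chain molecule with a net charge of zero. Its two formal charges stand on neighbouring atoms: N2 carries the positive charge and C3 the negative one. C3 also bears one hydrogen, and its remaining bond goes to C8. C8 is joined to N9 by a double bond, and N9 has just two neighbours as drawn, C8 and its methyl group. The central carbon of the dimethoxymethyl group bears one hydrogen and two methoxy groups, and none of the bonds within that group changes. The atoms C1, N2, C3, C8 and N9 make up a chain of five, with C1 and N9 at its two ends. One new bond appears in this step: C1-N9 forms and joins those two ends. Nothing is drawn as breaking. The other changes concern bond order, read from the Kekulé form of the product: C3-C8 rises to a double bond, C8-N9 drops to a single bond, and C1-N2 drops from a triple to a double bond. The product is an imidazole, a five-membered ring of three carbon and two nitrogen atoms, and both formal charges are gone. The dimethoxymethyl group now stands on the ring carbon between the two nitrogen atoms, and the methyl groups stand on one ring nitrogen and the ring carbon beside it. Barriers from the reactant at its lowest located minimum, in electronic energy, in the gas phase, on geometries optimised at B3LYP-D3(BJ)/def2-SVP. This step's barrier is 4.6 kcal/mol at B3LYP/def2-SVP and 3.6 kcal/mol at B3LYP-D3(BJ)/def2-SVP: it moves by -1.0 kcal/mol. The class's own record, 42 steps computed alike: a median move of -0.9 kcal/mol, eight of ten from -1.2 kcal/mol to 0.0 kcal/mol: this step lies inside that span. In eight of ten or more of these steps the class's median, added to the barrier at B3LYP/def2-SVP, gave the barrier at B3LYP-D3(BJ)/def2-SVP to within 0.9 kcal/mol: on a next step of the class computed alike allow for that much. This step's own sum, 3.7 kcal/mol, misses its barrier at B3LYP-D3(BJ)/def2-SVP by 0.1 kcal/mol: within the allowance; with nothing added the two barriers lie 1.0 kcal/mol apart; this step is itself among the 42 steps counted.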